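`CO[C@:1]12[CH:3]=[CH:2][C@H:7]([O:10][C:8]1=O)[CH:11]=[C:6]2c1cccs1>>CO[c:1]1[cH:3][cH:2][cH:7][cH:11][c:6]1-c1cccs1.O=[C:8]=[O:10]`

`O=[C:8]1[O:10][C@H:7]2[CH:2]=[CH:3][C@:1]1(Cl)[C:6](c1cccs1)=[CH:11]2>>O=[C:8]=[O:10].Cl[c:1]1[cH:3][cH:2][cH:7][cH:11][c:6]1-c1cccs1`

Read from left to right, both reactions drawn here are of one class: each is a retro-Diels-Alder loss of carbon dioxide from the bicyclic adduct of a 2-pyrone and an alkyne.

The methoxy member and the chloro member share one skeleton, and I read them as one drawing with a single swapped group. Each starting molecule is a bridged bicycle: a six-membered carbon ring, made of C1, C3, C2, C7, C11 and C6, spanned by a lactone bridge. That bridge runs from C1 through C8 and O10 to C7, where C8 is the carbonyl carbon and O10 the ring oxygen. C1 and C7 are the two bridgehead atoms. The six-membered ring holds two carbon-carbon double bonds, one between C2 and C3, the other between C6 and C11. C6 carries a thiophene ring, joined through the carbon next to sulfur, and that ring is the same in both members.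

Two bonds break: C1-C8 and C7-O10. No new bond joins separate atoms. The bridge leaves as carbon dioxide, with C8 and O10 in it, and the six carbons left behind make a benzene ring.

The one group that changes sits on C1: a methoxy group in the methoxy member, a chlorine atom in the chloro member. C1 is one end of the breaking bond C1-C8, so the group stands directly on a reacting atom. C1 is also bonded to C6, so in each product the thiophene ring and the changed group sit on neighbouring carbons of the benzene ring.

The geometries come from the gas phase for both media; the two barriers have the same kind of zero: the reactant at its lowest located minimum; all barriers here are electronic energies from one level, B3LYP-D3(BJ)/def2-SVP; a gap is called only where it is larger than 1.0 kcal/mol. In the gas phase, the methoxy member has a barrier of 11.9 kcal/mol and the chloro member one of 13.2 kcal/mol: the two lie 1.3 kcal/mol apart, and the methoxy member has the lower barrier. For the methoxy member the barrier in a conductor-like polarizable continuum model of acetonitrile is 9.5 kcal/mol, for the chloro member it is 12.6 kcal/mol: the two lie 3.1 kcal/mol apart, and the methoxy member has the lower barrier. The methoxy member's barrier moves by -2.4 kcal/mol from the gas phase to the conductor-like model of acetonitrile, the chloro member's by -0.6 kcal/mol; with its sign, as the chloro member's barrier less the methoxy member's, the gap reads +1.3 kcal/mol and then +3.1 kcal/mol: a move of 1.8 kcal/mol. For the 329 pairs counted in this class, which 247 reactions make up, barriers move by 1.0 kcal/mol in the median, gaps by 0.4 kcal/mol, each taken without its sign; in eight of ten pairs the gap moves by 0.7 kcal/mol at most; of the 129 pairs whose gap is called in the gas phase, the order in the conductor-like model of acetonitrile is the same in 109, the reverse in none and too close to call in 20; this pair is among those counted. Where a further pair of the class comes in, the estimate of the gap in the conductor-like model of acetonitrile is the gap in the gas phase, to within 0.7 kcal/mol in eight cases of ten; a single barrier is another matter: its median move, 1.0 kcal/mol, is at least twice the gap's, 0.4 kcal/mol; how true the continuum model is lies outside these numbers. For this pair the gap's move is 1.8 kcal/mol: beyond the 0.7 kcal/mol that covers eight cases of ten; and the order stands: the lower barrier is the methoxy member's in the gas phase and in the conductor-like model of acetonitrile.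

How often such an estimate holds was counted on some computed cases of the class; for further cases it may hold less often.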